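The forecaster could see the two structures, the bonds that change, the level, the medium and what was asked; it could see no number of the calculation. The step as drawn is `CC/[C:6]([CH2:8]C)=[O+:3]/[O-:1]>>CC/[C:6](=[CH:8]/C)[O:3][OH:1]`. The step drawn here, read from left to right, is a 1,4-shift of a hydrogen from the syn alkyl group of a carbonyl oxide to its end oxygen.

The drawing alone already gives a good deal. In the reactant, C6 carries two ethyl groups and is double-bonded to O3. The methylene carbon of one of these ethyl groups is C8, which holds H8 and a methyl group. O3 bears the positive formal charge and is single-bonded to O1, which bears the negative one. In the product, C6 and C8 share a double bond, O3 is single-bonded to both C6 and O1, the former H8 is bonded to O1, and the formal charges are gone. Thus H8-O1 forms and H8-C8 breaks, while C8-C6 rises to a double bond and C6-O3 drops to a single bond. The drawing leaves open the height of the barrier and the position of H8 at the saddle point.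

The forecaster assumed that O1 lay on the same side as the ethyl group bearing C8. It reasoned that H8 would then start out near O1. The forecaster thought that the other ethyl group would give the developing double bond a small electron-donating push. The forecaster argued that the methyl group on C8 would weaken H8-C8 and lower the barrier. From these points the forecaster inferred a value for the barrier. The forecaster reasoned that a hydrogen passing between carbon and oxygen in so tight a ring would need a stretched H8-C8 before O1 could take over. It pictured H8 roughly midway between C8 and O1. It expected H8-O1 to be the shorter of the two distances on the ground that an equilibrium oxygen-hydrogen bond would be shorter than a carbon-hydrogen one. The forecaster concluded that the transition state would be central.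

Now the calculation, beginning with the energies. For all that comes next, energies are given in electronic energy at B3LYP-D3(BJ)/def2-TZVP//B3LYP-D3(BJ)/def2-SVP in the gas phase, unless something else is named, and a barrier is counted from the minimum at the reactant end of the path. The saddle point on this path has a single imaginary frequency of 1582i cm-1. The step as a whole comes to a reaction energy of -11.7 kcal/mol in electronic energy between the minima at the two ends of the path at B3LYP-D3(BJ)/def2-TZVP//B3LYP-D3(BJ)/def2-SVP in the gas phase. How high is the pass between the two minima? On the geometries optimised at B3LYP-D3(BJ)/def2-SVP, the saddle point's and those of the minima on both sides, the barrier in electronic energy above the minimum at the reactant end of the path in the gas phase comes to 18.8 kcal/mol at B3LYP-D3(BJ)/def2-SVP, 21.4 kcal/mol at B3LYP-D3(BJ)/6-31G(d), 20.7 kcal/mol at M06-2X/6-31G(d), 19.8 kcal/mol at M06-2X/def2-TZVP and 20.4 kcal/mol at B3LYP-D3(BJ)/def2-TZVP. The blind forecast of 17.5 kcal/mol for the barrier in electronic energy above the minimum at the reactant end of the path at B3LYP-D3(BJ)/def2-TZVP//B3LYP-D3(BJ)/def2-SVP in the gas phase lies 2.9 kcal/mol under the calculated value.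

Continuum media are the next question. Going from the gas phase to the SMD (solvation model based on density) continuum model of toluene at B3LYP-D3(BJ)/def2-SVP, in electronic energy, raises the barrier, counted from the reactant at its lowest located minimum, by 1.3 kcal/mol. Going from the gas phase to the SMD (solvation model based on density) continuum model of acetonitrile at B3LYP-D3(BJ)/def2-SVP, in electronic energy, raises the barrier, counted from the reactant at its lowest located minimum, by 3.2 kcal/mol.

The geometry of the saddle point comes next, beginning with the bond that breaks. The optimised reactant has an H8-C8 distance of 1.10 Å at the reactant end of the path. The saddle point has an H8-C8 distance of 1.37 Å at the transition state. The forecast of 1.32 Å for H8-C8 is 0.05 Å shorter than the calculated value and counts as a hit.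

On the oxygen side, the saddle point has an H8-O1 distance of 1.33 Å. The forecast of 1.27 Å for H8-O1 is 0.06 Å shorter than the calculated value and counts as a hit. The product then carries an H8-O1 distance of 0.97 Å at the product end of the path.

Distances leave the electronic side of the step open, and that side needs a definition: by bond order is meant the Wiberg bond order in the IAO basis, by charge the IAO charge, at B3LYP-D3(BJ)/def2-SVP. Around the moving hydrogen, the saddle point shows H8-C8 with a bond order of 0.47 at the transition state and H8-O1 with a bond order of 0.40. In the heavy-atom chain, the same structure shows C8-C6 with a bond order of 1.31 and C6-O3 with a bond order of 1.31.

The three atoms directly involved in the transfer can be followed by their charges. The migrating hydrogen has a charge of 0.17 e on H8 at the reactant end of the path and then a charge of 0.24 e on H8 at the transition state. The carbon that gives it up has a charge of -0.27 e on C8 at the reactant end of the path and then a charge of -0.34 e on C8 at the transition state. The terminal oxygen has a charge of -0.47 e on O1 at the reactant end of the path and then a charge of -0.39 e on O1 at the transition state.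

The imaginary mode divides its motion between the two bonds to hydrogen: H8-O1 makes up 57% of the stretching of the two forming and breaking bonds in the imaginary mode, and H8-C8 makes up 43% of the stretching of the two forming and breaking bonds in the imaginary mode.

The last question is the look of the transition state. Along the path the bonds change in one stage. H8-O1 has made 45% of its change in bond order at the transition state, and H8-C8 has made 49% of its change in bond order. The two forming and breaking bonds have made 47% of their change in bond order on average. The blind forecast that the transition state would be central holds: the saddle point is central.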